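`C[c:2]1[nH][c:9](N)[cH:1][c:8]1O`

One new bond has to be made: C9-C2 forms. I read it off the labelled reaction, `C[c:2]1[nH][c:9](N)[cH:1][c:8]1O>>C[C:2]12N[C@@:9]1(N)[CH:1]=[C:8]2O`.

I start with the reactant, `C[c:2]1[nH][c:9](N)[cH:1][c:8]1O`. It is a five-membered ring with one nitrogen. C2 carries a methyl group. C9 carries an amino group. Both C2 and C9 are joined to the ring nitrogen. C1 bears a hydrogen and stands between C9 and C8. C8 carries a hydroxyl group and is joined to C2.

Now I link C9 to C2 across the ring. That gives `C[C:2]12N[C@@:9]1(N)[CH:1]=[C:8]2O`. The nitrogen, C2 and C9 now make a small ring of three atoms. C2, C9, C1 and C8 make a ring of four atoms. The two rings share C9-C2. In the drawn product C8-C1 is a double bond. C8-C2 and C9-C1 are drawn single there.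

At the saddle point the forming bond closes a ring of three atoms through the ring nitrogen, while the reacting atoms C2, C9, C1 and C8 form the ring of four. That is all the drawing tells me. I commit to this step and move to the energies.

I need a convention before any energy. Here it is: barriers are counted from the minimum at the reactant end of the path; unless something else is named they are given in electronic energy, in the gas phase, at B3LYP-D3(BJ)/def2-SVP. The saddle point and the minima on both sides were optimised at that level. Every other level is a single point on those structures.

What is open? How much does the barrier move when the level changes? Which way does each change go? How high is the barrier at each level? And how do the reaction energies come out?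

I begin with the dispersion term. The calculation gives this much: at B3LYP-D3(BJ)/def2-SVP, in electronic energy, the D3(BJ) dispersion term moves the barrier, counted from the minimum at the reactant end of the path, by 0.3 kcal/mol, which counts as about the same.

Next I change the level itself, one name at a time. According to the calculation, in electronic energy in the gas phase, the change from B3LYP-D3(BJ)/def2-SVP to M06-2X/def2-TZVP//B3LYP-D3(BJ)/def2-SVP lowers the barrier, counted from the minimum at the reactant end of the path, by 1.9 kcal/mol.

Then the remaining level. According to the calculation, in electronic energy in the gas phase, the change from B3LYP-D3(BJ)/def2-SVP to ωB97M-V/def2-TZVP//B3LYP-D3(BJ)/def2-SVP lowers the barrier, counted from the minimum at the reactant end of the path, by 2.7 kcal/mol.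

Now the barriers themselves, in the same order of levels. The calculation finds that, keeping the structures of the saddle point and of the minima on both sides as B3LYP-D3(BJ)/def2-SVP gave them, the barrier in electronic energy above the minimum at the reactant end of the path in the gas phase is 83.8 kcal/mol at B3LYP-D3(BJ)/def2-SVP, 84.1 kcal/mol at B3LYP/def2-SVP, 82.0 kcal/mol at M06-2X/def2-TZVP and 81.1 kcal/mol at ωB97M-V/def2-TZVP.

The reaction energies get their own pass. At the geometry's own level the calculation gives a reaction energy of 72.2 kcal/mol in electronic energy between the minima at the two ends of the path at B3LYP-D3(BJ)/def2-SVP in the gas phase. With the dispersion term left out it gives a reaction energy of 72.2 kcal/mol in electronic energy between the minima at the two ends of the path at B3LYP/def2-SVP//B3LYP-D3(BJ)/def2-SVP in the gas phase. The next level in my order yields a reaction energy of 66.9 kcal/mol in electronic energy between the minima at the two ends of the path at M06-2X/def2-TZVP//B3LYP-D3(BJ)/def2-SVP in the gas phase. The remaining level yields a reaction energy of 65.7 kcal/mol in electronic energy between the minima at the two ends of the path at ωB97M-V/def2-TZVP//B3LYP-D3(BJ)/def2-SVP in the gas phase.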